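In `FC(F)(F)[C:5](=[CH2:8])[N-:7][N+:9]#[C:6]c1ccccc1>>FC(F)(F)[C:5]1=[N:7][N:9]=[C:6](c2ccccc2)[CH2:8]1`, a phenyl group sits on C6, and a trifluoromethyl group sits on C5, the carbon next to the methylene end C8. The step drawn here, read from left to right, is a 1,5-electrocyclisation of an N-vinyl nitrile imine.

The reactant `[CH2:8]=[C:5]([N-:7][N+:9]#[C:6]c1ccccc1)C(F)(F)F` is an open chain of five atoms, running C8, C5, N7, N9, C6 between the methylene end and the phenyl-bearing carbon. C8 is doubly bonded to C5, and C5 is singly bonded to N7. N7 carries a formal negative charge and is singly bonded to N9, which carries a formal positive charge. N9 is triply bonded to C6, whose only other partner is the phenyl group.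

The product `FC(F)(F)C1=NN=C(c2ccccc2)C1` carries no formal charges. Its ring has five members, three carbons and two adjacent nitrogens, with the phenyl and trifluoromethyl groups as its two substituents.

The one new bond is C6-C8, which joins the two ends of the chain and closes the ring. No bond is gone outright on the product side, and the remaining changes are changes of drawn bond order. C5-C8 drops to a single bond. N7-C5 rises to a double bond. C6-N9, triple in the reactant, is a double bond in the product. In the ring, C8 is a methylene group bonded to C5 and C6. C5 bears the trifluoromethyl group and C6 the phenyl group, each of these two carbons being doubly bonded to a ring nitrogen.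

All energies are electronic energies in the gas phase; a reaction energy is the difference between the reactant and the product, each at its lowest located minimum; the two levels differ in how the energy is computed, not in the structures: the geometries are those of B3LYP-D3(BJ)/def2-SVP. This step's reaction energy is -35.0 kcal/mol at B3LYP/def2-SVP and -36.4 kcal/mol at B3LYP-D3(BJ)/def2-SVP: the reaction energy shifts by -1.4 kcal/mol. Among the 133 steps counted for this class, the median shift is -1.5 kcal/mol and eight of ten fall between -2.1 kcal/mol and -0.7 kcal/mol; this step is among those counted and lies inside that span. As to a further step of the class, the class's rule gives that step's reaction energy at B3LYP-D3(BJ)/def2-SVP as the one at B3LYP/def2-SVP less 1.5 kcal/mol, give or take 0.8 kcal/mol, that span's farthest reach from its median; that margin is on the change of level alone. Worked on this step, -35.0 kcal/mol less 1.5 kcal/mol makes -36.5 kcal/mol; at B3LYP-D3(BJ)/def2-SVP the calculation gives -36.4 kcal/mol, 0.1 kcal/mol away, inside the margin. On the same geometries the more reliable ωB97M-V/def2-TZVP gives this step a reaction energy of -48.3 kcal/mol.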